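`C[S@@:6]([CH2:3][CH3:8])=[N:5]S(=O)(=O)c1ccco1`

On the reacting sulfur, S6, sit a methyl group and an ethyl group, and its neighbour N5 carries a sulfonyl group bearing a furan ring, all as drawn here: `C[S@@:6]([CH2:3][CH3:8])=[N:5]S(=O)(=O)c1ccco1>>[CH2:8]=[CH2:3].C[S:6][NH:5]S(=O)(=O)c1ccco1`. As drawn, from left to right, this step is a syn elimination of a sulfilimine over five centres, the nitrogen taking the beta hydrogen, giving an alkene and a sulfenamide.

Note to self, atom by atom. The ethyl group is C3, the carbon bound to S6, plus C8, the methyl end, which holds H8. S6 is drawn with a defined configuration in the reactant, a mark that is absent from the product. Follow the chain N5, S6, C3, C8, H8: those are the five named atoms, linked in that order in the reactant. The right side has two molecules. One is ethene, `[CH2:8]=[CH2:3]`, built on C3 and C8, with C8 now a methylene end. The other is the sulfenamide `C[S:6][NH:5]S(=O)(=O)c1ccco1`, which has the furan ring and the sulfonyl group on N5. New on the product side is H8-N5, joining the two ends of the chain. Gone are H8-C8 and C3-S6, so two bonds break and one forms. C8-C3 rises to a double bond. The sulfur-nitrogen bond, drawn double in the reactant, is drawn single in the sulfenamide.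

The class is one in which one molecule becomes two; a single level serves throughout, B3LYP-D3(BJ)/def2-SVP in the gas phase, for geometries and harmonic frequencies too; the two reaction energies told here are taken between the separate, relaxed molecules of the two sides, as the product side's energy less the reactant side's; each species counts as an ideal gas at 1 atm, 298.15 K. In electronic energy the reaction energy is 0.7 kcal/mol, in free energy -13.1 kcal/mol: this step's correction comes to -13.8 kcal/mol. One molecule ends as two, so vibration has turned into free motion: the entropy term alone comes to -11.6 kcal/mol; beside the entropy term stands -2.2 kcal/mol of zero-point energy and thermal enthalpy. Across all classes, over 8,144 computed steps in which one molecule becomes two (none larger than 24 non-hydrogen atoms), -15.1 kcal/mol is the median correction, and from -17.1 kcal/mol to -13.3 kcal/mol lie four in five; for a step whose class is not counted, that gives: electronic reaction energy less 15.1 kcal/mol, margin 2.0 kcal/mol. That margin comes from the steps counted, most of which lose a small molecule, and does not hold for every class: many steps that split a molecule take off about 18 kcal/mol. The 39 steps counted for this class have their median correction at -14.2 kcal/mol, and four in five of the corrections lie between -15.4 kcal/mol and -13.5 kcal/mol; the step told here stands inside that range. Knowing the class sharpens the estimate: take 14.2 kcal/mol off the electronic reaction energy of a further step to reach the one in free energy, margin 1.2 kcal/mol, as far as that range reaches from the median; such a margin covers the correction alone and says nothing of how accurate either reaction energy is. This step by the coarser rule: -14.4 kcal/mol, against -13.1 kcal/mol from the calculation, a gap of 1.3 kcal/mol, inside that rule's margin of 2.0 kcal/mol. The class's rule yields 0.7 kcal/mol less 14.2 kcal/mol, that is -13.5 kcal/mol, and leaves 0.4 kcal/mol to the computed -13.1 kcal/mol: inside the class's margin of 1.2 kcal/mol; here the class's rule comes nearer.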